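`C[C:1]#[N+:6][CH2-:3].CS(=O)(=O)[C:4](C)=[CH2:2]>>CS(=O)(=O)[C@:4]1(C)[C:1](C)=[N:6][CH2:3][CH2:2]1`

`C[C:1]#[N+:6][CH2-:3].C[C:4](C=O)=[CH2:2]>>C[C:1]1=[N:6][CH2:3][CH2:2][C@:4]1(C)C=O`

Taken from left to right as drawn, each of the two reactions is a 1,3-dipolar cycloaddition of a nitrile ylide to an alkene.

One swap separates the two reactions: the group on C4 is a methylsulfonyl group in the methylsulfonyl member and a formyl group in the formyl member. Left-hand side of each: two separate molecules. The nitrile ylide is shared by both members: a chain of C1, N6 and C3, with a triple bond between C1 and N6, a methyl group on C1, a positive formal charge on N6 and a negative formal charge on the methylene carbon C3. The other molecule is the alkene: C4 double-bonded to the terminal methylene carbon C2, with a methyl group and the varied group on C4. Right-hand side of each: one neutral molecule with a five-membered ring of C1, N6, C3, C2 and C4. It has two bonds that the left-hand side lacks, C1-C4 and C3-C2. C4-C2 drops to a single bond. The carbon-nitrogen triple bond of the ylide is a double bond in the ring, and both formal charges are gone. No link between two atoms is lost. The varied group stands directly on C4, an atom whose bonds change: on the left on an alkene carbon, on the right on a ring carbon.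

The four reaction energies are electronic energies, computed for the gas phase; the four numbers rest on the structures optimised at B3LYP-D3(BJ)/def2-SVP; lower means further towards the negative; at 1.0 kcal/mol or less apart, two reaction energies are too close to call; one definition serves both members: right-hand side less left-hand side, taken between the separate, relaxed molecules of the two sides.

At B3LYP-D3(BJ)/def2-SVP the reaction energy of the methylsulfonyl member is -76.8 kcal/mol and that of the formyl member -66.6 kcal/mol: the methylsulfonyl member is lower in reaction energy by 10.2 kcal/mol.

At B3LYP-D3(BJ)/def2-TZVP the methylsulfonyl member shows a reaction energy of -69.1 kcal/mol, the formyl member one of -61.7 kcal/mol: a difference of 7.4 kcal/mol, and the methylsulfonyl member lies lower.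

Run the formyl member's reaction forwards and the methylsulfonyl member's backwards, on paper: the energy of that exchange is the formyl member's reaction energy less the methylsulfonyl member's.

On going from B3LYP-D3(BJ)/def2-SVP to B3LYP-D3(BJ)/def2-TZVP the reaction energy of the methylsulfonyl member shifts by +7.7 kcal/mol, the one of the formyl member by +4.9 kcal/mol; the difference was +10.2 kcal/mol and becomes +7.4 kcal/mol: a change of 2.8 kcal/mol.

From 315 reactions of this class 328 pairs were formed and counted: 0.5 kcal/mol is the median size of a difference's change, 5.0 kcal/mol that of a reaction energy's shift; in eight pairs out of ten the change is 1.1 kcal/mol or less; 225 pairs can be ranked at B3LYP-D3(BJ)/def2-SVP, and at B3LYP-D3(BJ)/def2-TZVP the ranking is unchanged in 195, reversed in none and lost, as too close, in 30; the pairs counted for the class include this pair.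

For one more pair from the class, the difference at B3LYP-D3(BJ)/def2-TZVP can be put equal to the one at B3LYP-D3(BJ)/def2-SVP, a rule that is off by 1.1 kcal/mol or less eight times out of ten; the ranking is kept in 195 of 225 ranked pairs; for a single reaction energy the median shift is 5.0 kcal/mol: at least twice a difference's 0.5 kcal/mol; what is measured is the change of level, not the error of either level.

In this pair the difference changes by 2.8 kcal/mol, outside the rule's 1.1 kcal/mol; and the methylsulfonyl member keeps the lower reaction energy from B3LYP-D3(BJ)/def2-SVP to B3LYP-D3(BJ)/def2-TZVP.

How often such an estimate holds was counted on some computed cases of the class; for further cases it may hold less often.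

The reaction energies are better taken from ωB97M-V/def2-TZVP, which on the same geometries gives -80.1 kcal/mol for the methylsulfonyl member and -73.8 kcal/mol for the formyl member.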